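`C/N=[C:4](\N)[C:5](N)(N)[C-:1]=[NH2+:3]`

Three atoms carry this step: C1, C4 and C5, and at the saddle point they form a ring of three atoms. I start from the reactant, `C/N=[C:4](\N)[C:5](N)(N)[C-:1]=[NH2+:3]`. C5 holds two amino groups, the amidine carbon C4 and the carbon C1. C1 is drawn with a negative formal charge and a double bond to N3, which is drawn with the positive one. I commit to the bookkeeping. The product is `C/N=[C:4](\N)[C:1]([NH2:3])=[C:5](N)N`. There C4 sits on C1. So C4-C1 forms. C4-C5 breaks. The amidine group has moved from one carbon to its neighbour. C1-N3 drops to a single bond, and N3 ends as a plain amino group. C1-C5 rises to a double bond. Both formal charges are gone in the product as drawn. That is the whole step: four bonds change, one group shifts.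

Now I need energies, and a convention for them. Here barriers are counted from the minimum at the reactant end of the path; unless something else is named they are given in electronic energy, in the gas phase, at B3LYP-D3(BJ)/def2-SVP. The saddle point and the two minima beside it were optimised at that level. Every other level is a single point on those structures.

What is open? How high is the climb for the shift? How much does that number move when the level changes? What does the step give back?

I take the geometry's own level as my reference. The calculation gives a 27.1 kcal/mol barrier in electronic energy above the minimum at the reactant end of the path at B3LYP-D3(BJ)/def2-SVP in the gas phase. Alongside it stands a reaction energy of -37.4 kcal/mol in electronic energy between the minima at the two ends of the path at B3LYP-D3(BJ)/def2-SVP in the gas phase.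

Next I keep functional and basis set and leave the dispersion term away. The calculation gives a 26.6 kcal/mol barrier in electronic energy above the minimum at the reactant end of the path at B3LYP/def2-SVP//B3LYP-D3(BJ)/def2-SVP in the gas phase. Against my reference, going from B3LYP-D3(BJ)/def2-SVP to B3LYP/def2-SVP//B3LYP-D3(BJ)/def2-SVP, in electronic energy in the gas phase, moves the barrier, counted from the minimum at the reactant end of the path, by 0.4 kcal/mol, which counts as about the same. The reaction energy comes out as a reaction energy of -38.0 kcal/mol in electronic energy between the minima at the two ends of the path at B3LYP/def2-SVP//B3LYP-D3(BJ)/def2-SVP in the gas phase.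

Then another functional, with the other basis set. The calculation gives a 27.1 kcal/mol barrier in electronic energy above the minimum at the reactant end of the path at M06-2X/def2-TZVP//B3LYP-D3(BJ)/def2-SVP in the gas phase. Here going from B3LYP-D3(BJ)/def2-SVP to M06-2X/def2-TZVP//B3LYP-D3(BJ)/def2-SVP, in electronic energy in the gas phase, moves the barrier, counted from the minimum at the reactant end of the path, by 0.1 kcal/mol, which counts as about the same. For the two ends it gives a reaction energy of -35.7 kcal/mol in electronic energy between the minima at the two ends of the path at M06-2X/def2-TZVP//B3LYP-D3(BJ)/def2-SVP in the gas phase.

One functional remains, in that same basis set. The calculation gives a 29.3 kcal/mol barrier in electronic energy above the minimum at the reactant end of the path at ωB97M-V/def2-TZVP//B3LYP-D3(BJ)/def2-SVP in the gas phase. With it comes a reaction energy of -32.6 kcal/mol in electronic energy between the minima at the two ends of the path at ωB97M-V/def2-TZVP//B3LYP-D3(BJ)/def2-SVP in the gas phase. As for the shift, going from B3LYP-D3(BJ)/def2-SVP to ωB97M-V/def2-TZVP//B3LYP-D3(BJ)/def2-SVP, in electronic energy in the gas phase, raises the barrier, counted from the minimum at the reactant end of the path, by 2.2 kcal/mol.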